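`CC(=O)OC[C:3](=[O:2])[CH:8]=[C:1]=[O:9].[CH:6]#[CH:4]>>CC(=O)OC[c:3]1[o:2][cH:6][cH:4][c:1](=[O:9])[cH:8]1`

`c1cc([C:3]([CH:8]=[C:1]=[O:9])=[O:2])ccn1.[CH:6]#[CH:4]>>c1cc(-[c:3]2[cH:8][c:1](=[O:9])[cH:4][cH:6][o:2]2)ccn1`

Each of the two reactions drawn here, read from left to right, is a [4+2] cycloaddition of an alpha-oxoketene with an alkyne to a 4H-pyran-4-one.

Both the acetoxymethyl member and the 4-pyridyl member share one reacting core. The ketene partner has the chain O2, C3, C8, C1, O9: O2 is the carbonyl oxygen on C3, C8 carries one hydrogen, and C1 is the ketene carbon, double-bonded to both C8 and O9. The other partner is plain acetylene, with C6 and C4 joined by a triple bond. Two bonds form, O2-C6 and C1-C4, and no bond breaks as drawn. The drawn bonds in the new ring also shift: C3-C8 rises to a double bond, O2-C3 drops to a single bond, C8-C1 drops to a single bond, and the triple bond C6-C4 drops to a double bond.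

The one change is the group on C3. In the acetoxymethyl member it is a methylene carrying an acetate ester through oxygen, attached by the methylene carbon. In the 4-pyridyl member it is a pyridine ring, attached by the carbon opposite its nitrogen. C3 forms no new bond and loses none, and it is next to O2, which gains the new bond to C6. Each product is a six-membered ring of five carbons and one oxygen, with an exocyclic carbonyl, and it keeps its group as a ring substituent.

Gaps of 1.0 kcal/mol or less are left uncalled; the zero of both barriers is the separated molecules; both levels use one set of geometries, optimised at B3LYP-D3(BJ)/def2-SVP; all barriers here are electronic energies in the gas phase.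

For the acetoxymethyl member the barrier at B3LYP-D3(BJ)/def2-SVP is 15.9 kcal/mol, for the 4-pyridyl member it is 14.3 kcal/mol: the 4-pyridyl member has the lower barrier, by 1.6 kcal/mol.

The acetoxymethyl member's barrier stands at 18.8 kcal/mol and the 4-pyridyl member's at 17.5 kcal/mol at B3LYP-D3(BJ)/def2-TZVP; between the two lies a gap of 1.3 kcal/mol, the 4-pyridyl member being the lower.

Going from B3LYP-D3(BJ)/def2-SVP to B3LYP-D3(BJ)/def2-TZVP, the barrier of the acetoxymethyl member moves by +2.9 kcal/mol, that of the 4-pyridyl member by +3.2 kcal/mol; the 4-pyridyl member's barrier less the acetoxymethyl member's makes a gap of -1.6 kcal/mol before the change and of -1.3 kcal/mol after, a move of 0.3 kcal/mol.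

Over 301 counted pairs, made of 218 reactions of this class, a gap moves by 0.3 kcal/mol in the median where a barrier moves by 3.6 kcal/mol (sizes alone), and by 0.6 kcal/mol or less in eight pairs of ten; among the 196 pairs with a called gap at B3LYP-D3(BJ)/def2-SVP the order is the same at B3LYP-D3(BJ)/def2-TZVP for 179, the other way round for none and too close to call for 17; the count takes in this pair too.

Should a further pair of this class come up, carry the gap over from B3LYP-D3(BJ)/def2-SVP to B3LYP-D3(BJ)/def2-TZVP unchanged and allow 0.6 kcal/mol, which covers eight cases of ten; a single barrier is another matter: its median move, 3.6 kcal/mol, is at least twice the gap's, 0.3 kcal/mol; the 0.6 kcal/mol comes from the spread of the gaps' moves and says nothing of the error of either level.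

This pair's gap moves by 0.3 kcal/mol, within the allowance of 0.6 kcal/mol; the pair's order holds: the 4-pyridyl member has the lower barrier at B3LYP-D3(BJ)/def2-SVP and at B3LYP-D3(BJ)/def2-TZVP.

How often such an estimate holds was counted on some computed cases of the class; for further cases it may hold less often.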